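`C[C:1]#[N+:6][S-:2].CC(=O)c1ccc([C:3]#[CH:7])cc1`

A methyl group sits on C1 of `C[C:1]#[N+:6][S-:2]`, and it is the one substituent on the chain of three atoms C1, N6 and S2. As drawn, C1 and N6 share a triple bond, N6 bears a positive formal charge, and S2, at the other end of the chain, bears a negative one. The molecule is acetonitrile sulfide. Its partner, `CC(=O)c1ccc([C:3]#[CH:7])cc1`, is a terminal alkyne: C3 and C7 share the triple bond, C7 carries a hydrogen, and C3 carries a benzene ring. That ring holds an acetyl group on the carbon para to the one joined to C3. Written with its labels, the reaction is `C[C:1]#[N+:6][S-:2].CC(=O)c1ccc([C:3]#[CH:7])cc1>>CC(=O)c1ccc(-[c:3]2[c:1](C)[n:6][s:2][cH:7]2)cc1`. Two bonds form in it: C1-C3 forms between the carbon end of the chain and the substituted alkyne carbon, and S2-C7 forms between the sulfur end and the terminal alkyne carbon. C1-N6 and C3-C7, triple bonds as drawn in the reactants, end as bonds of a new ring, which runs from C3 through C1, N6, S2 and C7 back to C3. The product, `CC(=O)c1ccc(-[c:3]2[cH:7][s:2][n:6][c:1]2C)cc1`, is an isothiazole: a five-membered ring of one sulfur, one nitrogen and three carbon atoms, drawn with no formal charges. The methyl group stays on C1, now the ring carbon bonded to N6. The benzene ring stays on C3, which stands between C1 and C7, and the acetyl group keeps its para position on the benzene ring, now opposite the new ring. The hydrogen stays on C7, the ring carbon bonded to S2. For this reaction's class there is a card, counted over 59 reactions that we computed ourselves; as drawn, each is a 1,3-dipolar cycloaddition of a nitrile sulfide to an alkyne, and each has a path that joins its two ends; all of them are computed here along the path that bonds the substituted carbon of the alkyne to the carbon end of the dipole, and vary in the group on the nitrile sulfide's carbon and in the group on the triple bond; of this reaction the same holds, and the card was counted without it. At ωB97M-V/def2-TZVP//B3LYP-D3(BJ)/def2-SVP in the gas phase, all energies are electronic; a barrier counts from the separated molecules. Eight of ten barriers of the card lie between 5.0 kcal/mol and 13.3 kcal/mol; the median, 6.8 kcal/mol, is the estimate for this reaction. With each member left out in turn, the median of the others misses its barrier by 3.2 kcal/mol on the mean and comes within two kcal/mol for 37% of them. This reaction's calculated barrier is 9.6 kcal/mol. This barrier lies inside the span in which eight of ten of the card's barriers lie. At 2.8 kcal/mol too low, the estimate's miss is about as large as the card's mean error of 3.2 kcal/mol. At the saddle point, C1-C3: between 2.31 Å and 2.45 Å in eight of ten of the card's reactions, 2.40 Å in their median, which is the estimate, 2.39 Å in the calculation, 0.01 Å apart; S2-C7: between 2.55 Å and 2.75 Å in eight of ten of the card's reactions, 2.65 Å in their median, which is the estimate, 2.54 Å in the calculation, 0.11 Å apart. S2-C7 is the longer of the two forming bonds in the card's estimate and in the calculation alike. As judged by how far its bonds have changed, the saddle point is early.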